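`C[C:4](Cl)=[CH2:9].C[C:2](=[O:1])[O:8][OH:5]>>C[C@:4]1(Cl)[CH2:9][O:5]1.C[C:2]([OH:1])=[O:8]` and `C[C:4](C)=[CH2:9].C[C:2](=[O:1])[O:8][OH:5]>>C[C:4]1(C)[CH2:9][O:5]1.C[C:2]([OH:1])=[O:8]`. As drawn, from left to right, either reaction is an epoxidation of an alkene by a peracid (the Prilezhaev reaction).

In both reactions the oxidant is peracetic acid: its carbonyl carbon C2 bears O1 and O8, and O8 is joined to O5, which carries H5. Its partner in both is an alkene whose methylene end is C9 and whose other carbon, C4, bears a methyl group. O5 is the atom transferred to the alkene: C9-O5 and C4-O5 form, while O5-O8 and O5-H5 break. H5 is bound anew to O1, so H5-O1 forms. C9-C4 drops to a single bond, C2-O1 drops to a single bond, and O8-C2 rises to a double bond. The one group that is changed stands on C4, an atom that gains a bond: a chlorine atom in the chloro member, a second methyl group in the methyl member. Each reaction gives acetic acid and an epoxide, a three-membered ring of two carbons and one oxygen.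

Every barrier below is an electronic energy at B3LYP-D3(BJ)/def2-SVP; each structure is the one optimised in the gas phase, and the solvent model is laid on it by a single point; a barrier means, for both members, the height above the separated molecules; no lower barrier is named where the two lie within 1.0 kcal/mol. The barriers in the gas phase are 14.4 kcal/mol for the chloro member and 10.9 kcal/mol for the methyl member: the methyl member has the lower one, by 3.5 kcal/mol. The chloro member comes to a barrier of 12.2 kcal/mol in a conductor-like polarizable continuum model of acetonitrile, the methyl member to one of 8.5 kcal/mol: the methyl member has the lower one, by 3.7 kcal/mol. The barriers move by -2.2 kcal/mol for the chloro member and by -2.4 kcal/mol for the methyl member between the gas phase and the conductor-like model of acetonitrile; the methyl member's barrier less the chloro member's makes a gap of -3.5 kcal/mol before the change and of -3.7 kcal/mol after, a move of 0.2 kcal/mol. Taking the counted pairs of the class together, 539 pairs of 397 reactions, the sizes of the moves have these medians: 1.7 kcal/mol for a barrier, 0.5 kcal/mol for a gap; for eight of ten gaps the move is 1.3 kcal/mol or less; counted over the 380 pairs whose gap is called in the gas phase: the same order in the conductor-like model of acetonitrile in 320, the other order in 3, too close to call in 57; this pair is among those counted. When a further pair of the class is taken up, the gap in the gas phase carries over to the conductor-like model of acetonitrile as it is, within 1.3 kcal/mol in eight cases of ten; against a gap's 0.5 kcal/mol, a barrier's own median move is 1.7 kcal/mol: twice as much or more; these numbers leave aside how near the continuum model comes to the truth. This pair's own move of the gap, 0.2 kcal/mol, lies within the 1.3 kcal/mol of eight in ten; the methyl member has the lower barrier in the gas phase and in the conductor-like model of acetonitrile alike: the order holds.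

How often such an estimate holds was counted on some computed cases of the class; for further cases it may hold less often.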